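Exam question: for the step `c1(cc2ccc[n:3]n2c1-c1cc(C)ccc1)C(=O)N(CC)CCO.[CH3:7][Br:9]>>c12cc(c(-c3cccc(c3)C)n1[n+:3](ccc2)[CH3:7])C(N(CC)CCO)=O.[Br-:9]`, what is the barrier, and on what does the quoted number depend?

The bond N3-C7 has to form and the bond C7-Br9 has to break. The change drawn is a substitution of halide by a pyridine-type ring nitrogen. On the left, N3 is a ring nitrogen bonded to the nitrogen shared by the two fused rings, and C7 is the methyl carbon of the bromomethane, bonded to Br9. On the right, N3 carries C7 and a formal positive charge, and Br9 is bromide with a formal negative charge.

Three things are open. How high is the saddle point above the reactants? How does that height change with the kind of energy? How does it change with the place from which it is counted?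

For the answer, the scale is gas-phase electronic energy, from the separate molecules, except where stated. A neural network potential named OrbMol v2 supplied both energies and geometries. The step then has a 35.4 kcal/mol barrier in electronic energy above the separated molecules. The path started from a single initial conformer.

The next kind of energy on hand is free energy. In the treatment of low modes after Grimme, the entropy of each vibration lies between that of a harmonic oscillator and that of a free rotor, closer to the rotor the softer the vibration, while zero-point energy and enthalpy stay harmonic. On the scale of free energy (Grimme's treatment of low modes, 298 K, 1 atm), the barrier counted from the separated molecules lies 12.1 kcal/mol above its value in electronic energy. Free energy gives the step a 47.5 kcal/mol barrier in free energy above the isolated molecules.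

From where is the barrier counted, and how far apart do the possible zeros lie for the substrate and the bromomethane? The electronic barrier is 5.3 kcal/mol higher from the two partners' complex than from the separate molecules. In electronic energy, the saddle point then shows a 40.7 kcal/mol barrier in electronic energy above the two partners' complex. In free energy, the same saddle point shows a 42.5 kcal/mol barrier in free energy above the two partners' complex. The potential was fitted to ωB97M-V/def2-TZVPD.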